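`C[C:9]1=[CH:6][S:2][C@H:1]1OC(F)(F)F>>C/[C:9]([CH:6]=[S:2])=[CH:1]\OC(F)(F)F`

`CC(C)O[C@@H:1]1[C:9](C)=[CH:6][S:2]1>>CC(C)O/[CH:1]=[C:9](\C)[CH:6]=[S:2]`

Each of the two reactions drawn here, read from left to right, is a four-electron ring opening of a 2H-thiete.

The single change between the two structures is the group on C1: the trifluoromethoxy member carries a trifluoromethoxy group there, the isopropoxy member an isopropoxy group. Everything else in the two drawings is alike. Each starting molecule is a four-membered ring of C1, S2, C6 and C9. C1 holds a hydrogen and the oxygen of the changed group, and it is bonded to S2 and C9. C9 carries a methyl group and a double bond to C6, and C6 holds a hydrogen and is bonded to S2. In both members one ring bond breaks, S2-C1, and no new bond forms between separate atoms, so the ring opens. S2-C6 rises to a double bond, C9-C1 rises to a double bond, and C6-C9 drops to a single bond. The changed group is attached through its oxygen directly to C1, the carbon end of the breaking bond, and it stays there in the product. Each product is an open-chain thioaldehyde: S2 is double-bonded to C6, and C6 is attached to C9, which keeps its methyl group and is double-bonded to C1.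

At 1.0 kcal/mol or less a gap counts as too close to call; each structure is optimised at B3LYP-D3(BJ)/def2-SVP, and the harmonic frequencies are computed on it at the same level; the zero of both barriers is the reactant at its lowest located minimum; the level and the medium stay the same throughout: B3LYP-D3(BJ)/def2-SVP, in the gas phase; a free energy here means 298.15 K and an ideal gas at 1 atm for every molecule.

In electronic energy the calculation gives 16.3 kcal/mol for the trifluoromethoxy member and 8.8 kcal/mol for the isopropoxy member; the gap is 7.5 kcal/mol, and the lower barrier is the isopropoxy member's.

In free energy, the trifluoromethoxy member has a barrier of 15.1 kcal/mol and the isopropoxy member one of 8.1 kcal/mol; between the two lies a gap of 7.0 kcal/mol, the isopropoxy member being the lower.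

From electronic energy to free energy the trifluoromethoxy member's barrier moves by -1.2 kcal/mol and the isopropoxy member's by -0.7 kcal/mol; with its sign, as the isopropoxy member's barrier less the trifluoromethoxy member's, the gap reads -7.5 kcal/mol and then -7.0 kcal/mol: a move of 0.5 kcal/mol.

Over 120 counted pairs, made of 97 reactions of this class, the sizes of the moves have these medians: 1.2 kcal/mol for a barrier, 0.2 kcal/mol for a gap; for eight of ten gaps the move is 0.5 kcal/mol or less; where the gap is called in electronic energy, in 76 pairs, the order holds in free energy in 73, turns in none and is too close to call in 3; this pair is one of those counted.

If a further pair of this class is in question, the gap in electronic energy carries over to free energy as it is, within 0.5 kcal/mol in eight cases of ten; a single barrier is another matter: its median move, 1.2 kcal/mol, is at least twice the gap's, 0.2 kcal/mol; the 0.5 kcal/mol comes from the spread of the gaps' moves and says nothing of the error of the harmonic treatment.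

With 0.5 kcal/mol, the move of this pair's gap lies within the allowance of 0.5 kcal/mol; the order of the two holds, with the isopropoxy member the lower in electronic energy as in free energy.

How often such an estimate holds was counted on some computed cases of the class; for further cases it may hold less often.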